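Look first at what sits on the reacting atoms. In the nitrile oxide `CC(C)[C:6]#[N+:7][O-:3]` the atoms C6, N7 and O3 are joined in a row. C6 carries an isopropyl group, N7 carries the positive formal charge, O3 carries the negative one, and O3 has no group of its own. In the alkyne `CS[C:8]#[C:9]C` the triple bond joins C8 and C9. C8 carries a methylthio group and C9 a methyl group. You can see at once that the two ends of each molecule differ. What can happen when they meet?

Two bonds must form, one from C6 and one from O3, and the ring that closes has five members. That leaves exactly two ways to pair the ends. One path, called methylthio-bearing carbon at oxygen, forms C6-C9 and O3-C8: `CC(C)[C:6]#[N+:7][O-:3].CS[C:8]#[C:9]C>>CS[c:8]1[o:3][n:7][c:6](C(C)C)[c:9]1C`. Its product `CS[c:8]1[o:3][n:7][c:6](C(C)C)[c:9]1C` has the methylthio group on the ring carbon next to O3, and the isopropyl group and the methyl group stand on neighbouring ring carbons. The other path, called methylthio-bearing carbon at carbon, forms C6-C8 and O3-C9: `CC(C)[C:6]#[N+:7][O-:3].CS[C:8]#[C:9]C>>CS[c:8]1[c:6](C(C)C)[n:7][o:3][c:9]1C`. Its product `CS[c:8]1[c:6](C(C)C)[n:7][o:3][c:9]1C` has the methylthio and isopropyl groups on neighbouring ring carbons, and the methyl group stands on the ring carbon next to O3.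

Which pairing should you bet on from the drawings alone? Here the forecaster reasoned from the structures. The forecaster reasoned that the methylthio group would be a strong pi donor and would make the alkyne electron-rich. It reasoned that the occupied orbital of the alkyne would have its larger coefficient on C9 and that the empty orbital of the dipole would have its larger one on C6. The forecaster expected that matching these coefficients would pair C6 with C9 and leave C8 for O3. The sulfur lone pair should support positive character at C8 on that path. The other pairing should bring the isopropyl group up against the carbon with the methylthio group. The forecaster expected that the methylthio-bearing carbon at oxygen path would have the lower barrier, and it judged that the gap would be clear.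

Here the level is ωB97M-V/def2-TZVP//B3LYP-D3(BJ)/def2-SVP in the gas phase, energies are told in electronic energy and a barrier is measured from the separated molecules, save where something else is named. As to the two barriers, the blind forecast that the methylthio-bearing carbon at oxygen path would have the lower barrier does not hold: the barrier in electronic energy above the separated molecules at ωB97M-V/def2-TZVP//B3LYP-D3(BJ)/def2-SVP in the gas phase on the methylthio-bearing carbon at oxygen path, 17.3 kcal/mol, is higher than that on the methylthio-bearing carbon at carbon path, 13.2 kcal/mol. The blind forecast of 3.0 kcal/mol for the gap by which the methylthio-bearing carbon at oxygen path would lie below the other, both barriers taken in electronic energy above the separated molecules at ωB97M-V/def2-TZVP//B3LYP-D3(BJ)/def2-SVP in the gas phase, came out 7.1 kcal/mol too large.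

Now to the structures behind those numbers. The bond orders are of Wiberg's kind, in the IAO basis, at B3LYP-D3(BJ)/def2-SVP. At both transition states the reacting atoms form a ring of five atoms. Take the methylthio-bearing carbon at oxygen path: the optimised structure has 2.22 Å for C6-C9 and 2.51 Å for O3-C8 at the transition state of the methylthio-bearing carbon at oxygen path. C6-C9 stands at 22% of its change in bond order, and O3-C8 stands at 14% of its change in bond order.

Turn now to the methylthio-bearing carbon at carbon path, where the saddle point shows 2.27 Å for C6-C8 and 2.30 Å for O3-C9 at the transition state of the methylthio-bearing carbon at carbon path. C6-C8 stands at 21% of its change in bond order, and O3-C9 stands at 17% of its change in bond order. How do those two bonds compare? C6-C8 and O3-C9 are about equally far along at the transition state of the methylthio-bearing carbon at carbon path. And where on the path do the saddle points stand? The transition state is early in both paths.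

Now set the two paths side by side. The methylthio-bearing carbon at carbon path is favoured over the methylthio-bearing carbon at oxygen path, of the paths computed, and the barrier in electronic energy above the separated molecules at ωB97M-V/def2-TZVP//B3LYP-D3(BJ)/def2-SVP in the gas phase of the methylthio-bearing carbon at carbon path lies 4.1 kcal/mol below that of the methylthio-bearing carbon at oxygen path.

And the two products themselves? The reaction energy in electronic energy between the separate, relaxed molecules of the two sides at ωB97M-V/def2-TZVP//B3LYP-D3(BJ)/def2-SVP in the gas phase on the methylthio-bearing carbon at oxygen path, -81.4 kcal/mol, is higher than that on the methylthio-bearing carbon at carbon path, -84.9 kcal/mol. Finally, look at the barriers a second way: the barrier in electronic energy above the separated molecules at B3LYP-D3(BJ)/def2-SVP in the gas phase on the methylthio-bearing carbon at carbon path, 8.9 kcal/mol, is lower than that on the methylthio-bearing carbon at oxygen path, 11.6 kcal/mol.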